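The forecaster thought first of what is given up. It reasoned that two strong bonds are sacrificed at once, and it reasoned that a single new bond to hydrogen plus some extra bonding to oxygen would not repay them. From that the forecaster concluded that the barrier should be a tall one. The ethynyl group was thought to help by spreading the electron density that would build up on its carbon, but the forecaster judged that this could not make good the loss of the ring bond.

What do the drawn structures show? The reactant `C#C[C@@H:1]1[O:6][CH2:4]1` is a three-membered ring of two carbons and one oxygen, with an ethynyl group and one hydrogen on the same ring carbon. In the product `C#C[C-:1]=[O+:6][CH3:4]` the ring is gone. C1-C4 breaks, C1-H1 breaks, and C4-H1 forms, so the former ring methylene becomes a methyl group on a formally positive oxygen, and the carbon next to the alkyne carries a formal negative charge.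

What shape did the forecaster give the saddle point? The forecaster pictured a bridged arrangement, with the migrating hydrogen expected to sit between the two carbons and both partial bonds expected to be stretched beyond normal. The forecaster argued that a step costing so much energy should have a transition state resembling the product. It reasoned that the old bond to hydrogen would be more broken than the new one is made, and it guessed the two distances on those grounds.

Where is the hydrogen in the optimised structure? On the way to its new carbon, the geometry has C4-H1 measuring 1.24 Å at the transition state. The forecast of 1.30 Å for C4-H1 came out 0.06 Å too long, which counts as a hit.

How much of the old contact remains? The reactant starts with C1-H1 measuring 1.10 Å at the reactant end of the path, and the saddle point has C1-H1 measuring 1.44 Å at the transition state. The forecast of 1.40 Å for C1-H1 came out 0.04 Å too short, which counts as a hit.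

What has happened to the ring bond at the same point? The calculation finds C1-C4 measuring 1.48 Å at the reactant end of the path and C1-C4 measuring 1.84 Å at the transition state. The three atoms C1, C4 and H1 form the ring of the transition state, while O6 stands outside it.

Which motion carries the molecule over the top? The saddle point has a single imaginary frequency of 888i cm-1. Within that mode, C1-H1 makes up 66% of the stretching of the three forming and breaking bonds in the imaginary mode, and C4-H1 makes up 31% of the stretching of the three forming and breaking bonds in the imaginary mode.

How high is the climb? A convention comes before the energies: unless something else is named, an energy here is an electronic energy at M06-2X/def2-TZVP on geometries from B3LYP-D3(BJ)/def2-SVP in the gas phase, and a barrier is counted from the minimum at the reactant end of the path. Two other levels on the same geometries can be set beside it, namely a 75.1 kcal/mol barrier in electronic energy above the minimum at the reactant end of the path at B3LYP-D3(BJ)/def2-SVP in the gas phase and a 75.0 kcal/mol barrier in electronic energy above the minimum at the reactant end of the path at ωB97M-V/def2-TZVP//B3LYP-D3(BJ)/def2-SVP in the gas phase. The value to be compared is a 76.6 kcal/mol barrier in electronic energy above the minimum at the reactant end of the path at M06-2X/def2-TZVP//B3LYP-D3(BJ)/def2-SVP in the gas phase. The blind forecast of 62.0 kcal/mol for the barrier in electronic energy above the minimum at the reactant end of the path at M06-2X/def2-TZVP//B3LYP-D3(BJ)/def2-SVP in the gas phase came out 14.6 kcal/mol too low.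

Where on the path does the saddle point stand? This is a matter of bond orders, and the charges are IAO charges and the bond orders are of Wiberg's kind, in the IAO basis, at B3LYP-D3(BJ)/def2-SVP. Bond by bond, C4-H1 has made 57% of its change in bond order at the transition state, C1-H1 has made 64% of its change in bond order, and C1-C4 has made 58% of its change in bond order. As a summary of these, the three forming and breaking bonds have made 60% of their change in bond order on average. The blind forecast that the transition state would be late does not hold: the transition state is central.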